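`CC(C)[C@:2](C1OCCO1)([C:4](=[O:7])[O-:3])[N+:1]([O-])=[O:8]`

C2 is a stereocentre with four different substituents. Two of them are the reacting neighbours: N1, the positively charged nitrogen of a nitro group that also carries O8, and C4, the carbon of a carboxylate group that carries O7 and the negatively charged O3. The other two substituents are an isopropyl group and a ring carbon flanked by two oxygen atoms. That ring has five members. The reaction as drawn is `CC(C)[C@:2](C1OCCO1)([C:4](=[O:7])[O-:3])[N+:1]([O-])=[O:8]>>CC(C)/[C:2](C1OCCO1)=[N+:1](\[O-])[O-:8].[C:4](=[O:7])=[O:3]`.

As drawn, from left to right, this step is a loss of carbon dioxide from a nitroacetate anion.

The drawn structures fix what must change. C4-C2 breaks, and C4 leaves with O3 and O7. O3-C4 rises to a double bond, C2-N1 rises to a double bond, and N1-O8 drops to a single bond. How high is the saddle point of this step? What number does each kind of energy give for that one saddle point, and what number does each level give?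

Here energies are given in electronic energy at ωB97M-V/def2-TZVP//B3LYP-D3(BJ)/ma-def2-SVP (with p functions on hydrogen) in a conductor-like polarizable continuum model of water and a barrier is counted from the reactant at its lowest located minimum, unless something else is named; the geometries were optimised in that medium too. The calculation gives a barrier of 16.0 kcal/mol in electronic energy above the reactant at its lowest located minimum at ωB97M-V/def2-TZVP//B3LYP-D3(BJ)/ma-def2-SVP (with p functions on hydrogen) in a conductor-like polarizable continuum model of water. With zero-point energy, the computed value is a barrier of 14.5 kcal/mol in electronic energy with zero-point energy above the reactant at its lowest located minimum at ωB97M-V/def2-TZVP//B3LYP-D3(BJ)/ma-def2-SVP (with p functions on hydrogen) in a conductor-like polarizable continuum model of water. The enthalpy of activation is the enthalpy difference between the saddle point and the reactant minimum. For enthalpy, the step has a barrier of 14.6 kcal/mol in enthalpy above the reactant at its lowest located minimum at ωB97M-V/def2-TZVP//B3LYP-D3(BJ)/ma-def2-SVP (with p functions on hydrogen) in a conductor-like polarizable continuum model of water. Free energy with harmonic modes comes to a barrier of 14.0 kcal/mol in free energy (harmonic, 1 atm) above the reactant at its lowest located minimum at ωB97M-V/def2-TZVP//B3LYP-D3(BJ)/ma-def2-SVP (with p functions on hydrogen) in a conductor-like polarizable continuum model of water. The treatment of the low modes enters next, with a barrier of 14.2 kcal/mol in free energy (low modes after Grimme, 1 atm) above the reactant at its lowest located minimum at ωB97M-V/def2-TZVP//B3LYP-D3(BJ)/ma-def2-SVP (with p functions on hydrogen) in a conductor-like polarizable continuum model of water. The standard state is the next setting: the harmonic treatment stands at a barrier of 14.0 kcal/mol in free energy (harmonic, 1 M) above the reactant at its lowest located minimum at ωB97M-V/def2-TZVP//B3LYP-D3(BJ)/ma-def2-SVP (with p functions on hydrogen) in a conductor-like polarizable continuum model of water, and the low-mode treatment stands at a barrier of 14.2 kcal/mol in free energy (low modes after Grimme, 1 M) above the reactant at its lowest located minimum at ωB97M-V/def2-TZVP//B3LYP-D3(BJ)/ma-def2-SVP (with p functions on hydrogen) in a conductor-like polarizable continuum model of water.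

The structures can also stay as they are while the level of theory changes: on the geometries optimised at B3LYP-D3(BJ)/ma-def2-SVP (with p functions on hydrogen), the saddle point's and those of the minima on both sides, the barrier in electronic energy above the reactant at its lowest located minimum in a conductor-like polarizable continuum model of water comes to 11.8 kcal/mol at B3LYP-D3(BJ)/ma-def2-SVP (with p functions on hydrogen), 14.5 kcal/mol at M06-2X/def2-TZVP, 12.8 kcal/mol at PBE0-D3(BJ)/def2-TZVP, 14.2 kcal/mol at ωB97X-D/def2-TZVP and 16.0 kcal/mol at ωB97M-V/def2-TZVP.

The medium is the last setting to vary. Going from the gas phase to a conductor-like polarizable continuum model of dichloromethane at B3LYP-D3(BJ)/ma-def2-SVP (with p functions on hydrogen), both on the geometries optimised in a conductor-like polarizable continuum model of water, in electronic energy, raises the barrier, counted from the reactant at its lowest located minimum, by 7.1 kcal/mol. Next, going from the gas phase to a conductor-like polarizable continuum model of acetonitrile at B3LYP-D3(BJ)/ma-def2-SVP (with p functions on hydrogen), both on the geometries optimised in a conductor-like polarizable continuum model of water, in electronic energy, raises the barrier, counted from the reactant at its lowest located minimum, by 7.9 kcal/mol. Finally, going from the gas phase to a conductor-like polarizable continuum model of water at B3LYP-D3(BJ)/ma-def2-SVP (with p functions on hydrogen), both on the geometries optimised in a conductor-like polarizable continuum model of water, in electronic energy, raises the barrier, counted from the reactant at its lowest located minimum, by 8.0 kcal/mol.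

Where does the step lead? The step has a 6.8 kcal/mol reaction energy in electronic energy between the minima at the two ends of the path at ωB97M-V/def2-TZVP//B3LYP-D3(BJ)/ma-def2-SVP (with p functions on hydrogen) in a conductor-like polarizable continuum model of water. The geometry's own level has a 4.0 kcal/mol reaction energy in electronic energy between the minima at the two ends of the path at B3LYP-D3(BJ)/ma-def2-SVP (with p functions on hydrogen) in a conductor-like polarizable continuum model of water.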